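Looking at `CC[N:8]=[N+:2]=[N-:4].CCCC[C:1]#[CH:7]>>CCCC[c:1]1[n:4][n:2][n:8](CC)[cH:7]1`, the forecaster thought of two new bonds closing onto the alkyne carbons in a single transition state. The step drawn here, read from left to right, is a 1,3-dipolar cycloaddition of an azide to an alkyne. Partner A is `CC[N:8]=[N+:2]=[N-:4]`, which bears N2, N4 and N8, and partner B is `[CH:7]#[C:1]CCCC`, which bears C1 and C7. In the drawing, N4 is the terminal nitrogen of the azide and N8 carries the ethyl group, while C7 is the terminal alkyne carbon and C1 carries the butyl group. Two new bonds form, N8-C7 and N4-C1. The product ring holds five atoms: C1, N4, N2, N8 and C7.

The forecaster reasoned that the barrier would be set by the bending of the linear azide and the linear alkyne toward the ring, and that the frontier orbitals of two unactivated alkyl-substituted partners would match weakly. It reasoned that the match should be imperfect in this orientation, with N4 bonding to the substituted C1. A penalty should come on top for bringing two molecules into one tight transition state. The forecaster inferred a figure for the free-energy barrier from these costs. For the forming bonds, the forecaster expected N4-C1 to be the shorter because the terminal azide nitrogen should be the more reactive end. N8-C7 should be the longer, since the substituted nitrogen and its ethyl group should lag. The forecaster pictured a central transition state, with the ring partly formed.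

Now to the optimised structure. The saddle point carries a single imaginary frequency of 419i cm-1, and its geometry has N8-C7 at 2.18 Å at the transition state. The forecast of 2.28 Å for N8-C7 was 0.10 Å too long, which counts as a hit. At the terminal nitrogen the structure has N4-C1 at 2.20 Å. The forecast of 2.20 Å for N4-C1 was exactly right, which counts as a hit. The closed ring of the product has N8-C7 at 1.36 Å at the product end of the path and N4-C1 at 1.37 Å.

By bond order is meant the Wiberg bond order in the IAO basis, by charge the IAO charge, at B3LYP-D3(BJ)/def2-SVP. On that measure the saddle point has N8-C7 with a bond order of 0.28 at the transition state and N4-C1 with a bond order of 0.28. Within the partners the same structure has N8-N2 with a bond order of 1.46, N2-N4 with a bond order of 2.12 and C7-C1 with a bond order of 2.54. N8-C7 has made 22% of its change in bond order, and N4-C1 has made 21% of its change in bond order. The step has a synchronicity of 0.97 at the transition state. The blind forecast that the transition state would be central does not hold: the saddle point is early.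

What remains is the energy. Here the level is ωB97M-V/def2-TZVP//B3LYP-D3(BJ)/def2-SVP in the gas phase, energies are told in free energy (low modes after Grimme, 1 atm) and a barrier is measured from the separated molecules, save where something else is named. The first question is what it costs to bring the partners into this geometry. In the calculation, the 18.5 kcal/mol of electronic energy to distort partner A, the 7.9 kcal/mol of electronic energy to distort partner B and the electronic interaction energy of -11.7 kcal/mol between them add up to the barrier of 14.7 kcal/mol in electronic energy above the separated molecules at B3LYP-D3(BJ)/def2-SVP in the gas phase. Of the two partners, the electronic distortion energy of partner A at B3LYP-D3(BJ)/def2-SVP in the gas phase, 18.5 kcal/mol, is larger than that of partner B, 7.9 kcal/mol. A surrounding medium is the next question. At B3LYP-D3(BJ)/def2-SVP, in electronic energy, a conductor-like polarizable continuum model of toluene in place of the gas phase raises the barrier, counted from the separated molecules, by 1.1 kcal/mol. At B3LYP-D3(BJ)/def2-SVP, in electronic energy, a conductor-like polarizable continuum model of acetonitrile in place of the gas phase raises the barrier, counted from the separated molecules, by 1.8 kcal/mol. The step as a whole carries a reaction energy of -56.4 kcal/mol in free energy (low modes after Grimme, 1 atm) between the separate, relaxed molecules of the two sides at ωB97M-V/def2-TZVP//B3LYP-D3(BJ)/def2-SVP in the gas phase. For the climb to the saddle point, with the saddle point and the minima on both sides kept as optimised at B3LYP-D3(BJ)/def2-SVP, the barrier in free energy (low modes after Grimme, 1 atm) above the separated molecules in the gas phase comes to 28.0 kcal/mol at B3LYP-D3(BJ)/def2-SVP, 27.1 kcal/mol at B3LYP-D3(BJ)/6-31G(d), 36.0 kcal/mol at M06-2X/def2-TZVP, 27.7 kcal/mol at PBE0-D3(BJ)/def2-SVP and 33.4 kcal/mol at ωB97M-V/def2-TZVP. The blind forecast of 38.0 kcal/mol for the barrier in free energy (low modes after Grimme, 1 atm) above the separated molecules at ωB97M-V/def2-TZVP//B3LYP-D3(BJ)/def2-SVP in the gas phase was 4.6 kcal/mol too high.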